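At the reactant end of the path stand two separate molecules, `C1C[N+:8]([O-:2])=[CH:3]C1` and `C[C:1](CO)=[CH2:6]`. The cyclic molecule is a five-membered ring of one nitrogen and four carbons, and the nitrogen also carries an oxygen outside the ring. N8 bears the formal positive charge and is double-bonded to C3. O2, bonded to N8, bears the formal negative charge. C3 carries one hydrogen, and the other three ring carbons are methylene groups. The open-chain molecule has a double bond between C1 and C6. C6 is a methylene end, while C1 carries a methyl group and a hydroxymethyl group.

The whole step, written as one line, is `C1C[N+:8]([O-:2])=[CH:3]C1.C[C:1](CO)=[CH2:6]>>C[C@@:1]1(CO)[O:2][N:8]2CCC[C@@H:3]2[CH2:6]1`. As drawn, from left to right, this step is a 1,3-dipolar cycloaddition of a nitrone to an alkene.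

Reading across that line, two bonds form, C3-C6 and O2-C1. In the same step C3-N8 drops to a single bond, and C6-C1 drops to a single bond. O2, N8, C3, C6 and C1 now make up a new ring, and C1 keeps its methyl and hydroxymethyl groups. The product, `C[C@]1(CO)C[C@H]2CCCN2O1`, holds two five-membered rings that share one bond. The transition state of this path has the exo shape, with the methyl group as the reference.

Heights and bond strengths along the path need a common footing. Unless something else is named, barriers are counted from the complex of the two partners and given in electronic energy, in the gas phase, at B3LYP-D3(BJ)/def2-SVP. By bond order is meant the Wiberg bond order in the IAO basis, by charge the IAO charge.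

How high does the transition state stand? The calculation gives a barrier of 15.8 kcal/mol above the complex of the two partners, in electronic energy at B3LYP-D3(BJ)/def2-SVP in the gas phase. Beside it stands a barrier of 18.7 kcal/mol above the complex of the two partners, in electronic energy at ωB97M-V/def2-TZVP//B3LYP-D3(BJ)/def2-SVP in the gas phase.

Where on the path does the transition state lie? 47% of the stretch of the path in which the bonds change lies before the transition state. The atoms to look at there are C3 and C6, and O2 and C1. At 47% of the stretch of the path in which the bonds change, the electronic energy at B3LYP-D3(BJ)/def2-SVP in the gas phase is 15.8 kcal/mol above the complex of the two partners, with C3-C6 at 2.08 Å (bond order 0.45), O2-C1 at 2.18 Å (0.30).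

How far have the bond changes come at the transition state? Judged by how far the bond changes have come, the transition state is early. Along the path the bonds change in one stage.

Then the same atoms come up once more, C3 with C6 and O2 with C1. In the computed path, at 74% of the stretch of the path in which the bonds change, the electronic energy at B3LYP-D3(BJ)/def2-SVP in the gas phase is 5.2 kcal/mol above the complex of the two partners, with C3-C6 at 1.73 Å (bond order 0.83), O2-C1 at 1.93 Å (0.58). The point at 74% of that stretch is not the path's end: its energy stands 21.4 kcal/mol above the minimum at the product end of the path. The step has a reaction energy of -16.2 kcal/mol between the minima at the two ends of the path, in electronic energy at B3LYP-D3(BJ)/def2-SVP in the gas phase.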